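Read from left to right, the drawn reaction `C/[CH:8]=[C:4](\N)[NH:9][CH:2](O)[CH3:6]>>C[CH:8](/[C:4](N)=[NH+:9]\[CH-:2]O)[CH3:6]` places an amino group and N9 on the alkene carbon C4, a methyl group and a hydrogen on its partner C8, and a hydroxyl group, a hydrogen and the methyl carbon C6 on C2. In this step, as in every member of its class, a carbon-carbon bond forms, a carbon-carbon bond breaks, a carbon-nitrogen single bond becomes a double bond and a carbon-carbon double bond becomes a single bond; the members are steps that start from one molecule, all from a public data set and recomputed here. For the class it counts which bonds change and which of them share an atom, nothing else in the molecule; no member has more than 9 non-hydrogen atoms. The reactant is an open, uncharged chain in which N9, bearing one hydrogen, links C4 to C2. Two atoms, C4 and N9, stand between C2, where C6 is attached in the reactant, and C8, where it is attached in the product. C2-C6 breaks and C6-C8 forms, which moves the methyl group of C6 from one end of that stretch to the other. C4-C8 drops to a single bond, and C8 bears two methyl groups and a hydrogen in the product. The product is drawn with two formal charges of opposite sign: N9 carries a hydrogen, a positive charge and a double bond to C4, and C2 carries a hydrogen, the hydroxyl group and a negative charge. Both barriers are electronic energies in the gas phase, counted from the minimum at the reactant end of the path, on geometries from B3LYP-D3(BJ)/def2-SVP. This step's barrier is 85.0 kcal/mol at M06-2X/def2-TZVP and 85.8 kcal/mol at ωB97M-V/def2-TZVP: it moves by +0.8 kcal/mol. Among the 38 steps of its class computed alike the median move is +0.4 kcal/mol; between -1.2 kcal/mol and +1.5 kcal/mol lie eight of ten: this step lies inside that span. The class's median move is small, +0.4 kcal/mol, so it is the allowance that counts; take the barrier at M06-2X/def2-TZVP of a next step computed alike and add the median of its class; the barrier at ωB97M-V/def2-TZVP should lie within 1.6 kcal/mol of that: eight of ten or more of the counted steps lay inside. This step's own barriers, 85.0 kcal/mol at M06-2X/def2-TZVP and 85.8 kcal/mol at ωB97M-V/def2-TZVP, differ by 0.8 kcal/mol; adding the median gives 85.4 kcal/mol and leaves 0.4 kcal/mol: within the allowance. The 38 steps counted include this step.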